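`C[C@@H:5]1[CH:2]=[C:8](C=O)[O:1]1`

The bonds to reckon with are O1-C5, O1-C8, C2-C5 and C8-C2, and the reaction as drawn carries all four: `C[C@@H:5]1[CH:2]=[C:8](C=O)[O:1]1>>C/[CH:5]=[CH:2]/[C:8](C=O)=[O:1]`. The step drawn here, read from left to right, is a four-electron ring opening of a 2H-oxete.

Start with the reactant, `C[C@@H:5]1[CH:2]=[C:8](C=O)[O:1]1`. It is a ring of four atoms: O1 is bonded to C5 and to C8, C5 is bonded to C2, and C2 is joined to C8 by a double bond. The four bonds in question are the four bonds of that ring, and nothing outside the ring appears on the list of changes.

Now for what each ring atom carries. C5 is the saturated ring carbon. It bears a methyl group and a hydrogen, and it is a stereocentre as drawn. C2 bears one hydrogen. C8 bears the formyl group, so the aldehyde carbon sits directly on the ring carbon that also holds O1 and the double bond. O1 carries no substituent, and it links the saturated carbon C5 to the alkene carbon C8.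

The product, `C/[CH:5]=[CH:2]/[C:8](=[O:1])C=O`, is an open chain with no ring in it. Reading along the chain gives the methyl group, C5, C2, C8 and the aldehyde carbon. C5 and C2 share a double bond, drawn trans, with the methyl group on C5 and the carbonyl carbon C8 on C2. C8 is now a ketone carbon with O1 as its carbonyl oxygen, and the aldehyde stands right beside it, so two carbonyl groups sit on neighbouring carbons.

Bond by bond, O1-C5 breaks, and that opens the ring. O1-C8 rises to a double bond. C2-C5 rises to a double bond. C8-C2 drops to a single bond. No bond forms between atoms that were unbonded, and no hydrogen moves from one atom to another. The methyl and formyl groups are drawn the same on both sides. C5 keeps its methyl group and its hydrogen, and with O1 gone it is no longer a stereocentre.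

What remains to ask is where on the way from ring to open chain the saddle point lies.

At B3LYP-D3(BJ)/def2-SVP in the gas phase: electronic energies, counted from the minimum at the reactant end of the path; a bond's progress is the share made of its change in Wiberg bond order between the path's two ends. The barrier comes to 23.3 kcal/mol, the reaction energy to -26.9 kcal/mol. At the saddle point O1-C5 measures 1.98 Å (bond order 0.52). 46%: so far the breaking bond has come at the saddle point; over 209 steps of the class, computed alike, the median is 48%, and the middle eight tenths run from 45% to 57%: this step lies at the lower edge of that span, within a point of its end. Cut in two at their median reaction energy, -27.6 kcal/mol, these steps part so: the more downhill half has its saddle points at a median of 48%, the other half at 50%: 2 points apart, the more downhill half the less far along, but step by step the tie is weak (a correlation of +0.23 between reaction energy and progress; under +0.50): in this class the two halves do not part clearly; this step is of the less downhill half. Three classes computed alike, in the order of their median reaction energies, each with that median and with the median of how far the bonds have come at its saddle points: 3,848 steps of the kind a Diels-Alder reaction: -34.9 kcal/mol, 35%; this step's own class, 209 steps: -27.6 kcal/mol, 48%; 333 steps of the kind a cheletropic loss of carbon monoxide from a cyclic ketone to a diene: +28.4 kcal/mol, 58%. A next step of this step's class has 9 points to allow for around the class's median: eight of ten or more of its steps keep within that.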